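I begin with what the forecaster could see. It had the two drawn sides, the list of bonds that change, and the questions asked. It had no number from any calculation. I put myself in the same seat and look at the structures.

The reactants are `N[C:7](N)=[NH:6]` and `C[NH:4][CH3:8]`. The products are `C[N:4]=[CH2:8]` and `N[CH:7](N)[NH2:6]`. I read off the changes. H4 sits on N4 in the reactant and on C7 in the product. So N4-H4 breaks and H4-C7 forms. H8 sits on C8 in the reactant and on N6 in the product. So C8-H8 breaks and H8-N6 forms. C8-N4 rises to a double bond. C7-N6 drops to a single bond. I count the reacting atoms: C8, N4, H4, C7, N6, H8. That is a ring of six atoms at the transition state.

Now the forecaster's reasoning. The forecaster argued that both hydrogens would be sent against their natural polarity. It reasoned that the hydrogen on nitrogen should be the more protic one, and that it would have to arrive at carbon with hydride-like character. It thought the hydrogen on carbon would more naturally leave as a hydride, and that it would have to arrive at a basic nitrogen as a proton. The forecaster judged that two amino groups would make C7 a poor acceptor. It also expected the delocalisation of the first reactant to be gone in the product. The forecaster concluded that the barrier should be very high. It expected a costly step to have a late transition state, with the hydrogens biased toward the receiving atoms. The forecaster inferred that N4-H4 should be considerably stretched, and that H8-N6 should be somewhat above a finished bond length.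

I commit to that picture and turn to the calculation.

The energies are electronic energies at B3LYP-D3/TZVP in the gas phase, each side as the set optimised it, each molecule on its own: the energies and the saddle point come from the RGD1 data set, which assigned the saddle point to this reaction with a trained classifier and reports no path followed from it at a DFT level. Ours are the bond orders (Wiberg, IAO basis) and the IAO charges, at B3LYP-D3(BJ)/def2-SVP on the set's geometries.

I take the geometry before anything else. The saddle point shows 1.56 Å for H4-C7 and 1.13 Å for H8-N6 and 1.13 Å for N4-H4 and 1.66 Å for C8-H8 at the transition state. Next I ask what the bond orders say about the two forming bonds: the bond order of H4-C7 at the transition state, 0.25, is smaller than that of H8-N6, 0.67. For the two breaking bonds, the bond order of N4-H4 at the transition state, 0.67, is larger than that of C8-H8, 0.25. The ring's two heavy-atom bonds come next: the calculation gives a C8-N4 bond order of 1.29 at the transition state and a C7-N6 bond order of 1.23.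

How far has each hydrogen's pair of bonds come? For H8: H8-N6 has made 73% of its change in bond order, and C8-H8 has made 74% of its change in bond order. For H4: H4-C7 has made 27% of its change in bond order, and N4-H4 has made 28% of its change in bond order. Over all four, the four forming and breaking bonds have made 50% of their change in bond order on average. The calculation also gives a synchronicity of 0.69 at the transition state.

I check the charges on the two hydrogens. The calculation puts 0.18 e on H4 at the transition state and 0.21 e on H8.

Now the energies. The calculation gives a barrier above the separate reactants that comes to 60.5 kcal/mol. For the step as a whole it gives a 16.7 kcal/mol reaction energy. For the back reaction it gives a 43.8 kcal/mol reverse barrier above the separate products.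

I go through the verdicts item by item. On the barrier: the blind forecast of 50.0 kcal/mol for the barrier was 10.5 kcal/mol too low. On the place of the saddle point: the blind forecast that the transition state would be late does not hold: the saddle point is central. On the forming bond to nitrogen: the blind forecast of 1.30 Å for H8-N6 at the transition state was 0.17 Å too long. On the breaking bond at nitrogen: the forecast of 1.35 Å for N4-H4 was 0.22 Å too long. A second calculation, at the more reliable ωB97M-V/def2-TZVP//B3LYP-D3(BJ)/def2-SVP and with each molecule at its lowest located minimum, gives this step a forward barrier of 67.9 kcal/mol.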